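`FC(F)/[CH:1]=[CH:5]/[CH2:6][SiH3:8]>>FC(F)[C@@H:1]([CH:5]=[CH2:6])[SiH3:8]`

`FC(F)(F)c1ccc(/[CH:1]=[CH:5]/[CH2:6][SiH3:8])cc1>>FC(F)(F)c1ccc([C@@H:1]([CH:5]=[CH2:6])[SiH3:8])cc1`

As drawn, from left to right, either reaction is a 1,3-silyl shift of an allylsilane.

One group distinguishes the two structures: the substituent on C1 is a difluoromethyl group in the difluoromethyl member and a 4-(trifluoromethyl)phenyl group in the 4-(trifluoromethyl)phenyl member. The rest of the drawing is the same in both. Each reactant is built on a three-carbon allyl chain, in which C1 and C5 are joined by a double bond and C6 is a methylene carbon carrying the silyl group, whose silicon, Si8, bears three hydrogens. In both reactions, Si8-C1 forms and Si8-C6 breaks, so the silyl group passes from one end of the chain to the other. C5-C1 drops to a single bond and C6-C5 rises to a double bond. The varied group is attached directly to C1, an atom that takes on a new bond. In the 4-(trifluoromethyl)phenyl member, a ring carbon is bonded to C1, and the trifluoromethyl group stands further off, on the ring carbon opposite. Each product is again an allylsilane: C1 is now a saturated stereocentre bearing hydrogen, Si8, the varied group and C5, and C6 is the methylene end of a terminal alkene.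

Either member's barrier starts from the reactant at its lowest located minimum; one set of geometries, from the gas phase, serves both media; no lower barrier is named where the two lie within 1.0 kcal/mol; every barrier below is an electronic energy at B3LYP-D3(BJ)/def2-SVP. The difluoromethyl member's barrier stands at 49.5 kcal/mol and the 4-(trifluoromethyl)phenyl member's at 47.5 kcal/mol in the gas phase: the 4-(trifluoromethyl)phenyl member has the lower barrier, by 2.0 kcal/mol. The barriers in a conductor-like polarizable continuum model of toluene are 49.6 kcal/mol for the difluoromethyl member and 46.9 kcal/mol for the 4-(trifluoromethyl)phenyl member; between the two lies a gap of 2.7 kcal/mol, the 4-(trifluoromethyl)phenyl member being the lower. The difluoromethyl member's barrier moves by +0.1 kcal/mol from the gas phase to the conductor-like model of toluene, the 4-(trifluoromethyl)phenyl member's by -0.6 kcal/mol; with its sign, as the 4-(trifluoromethyl)phenyl member's barrier less the difluoromethyl member's, the gap reads -2.0 kcal/mol and then -2.7 kcal/mol: a move of 0.7 kcal/mol. Among 245 counted pairs that 186 reactions of the class form, a gap moves by 0.2 kcal/mol in the median where a barrier moves by 0.6 kcal/mol (sizes alone), and by 0.5 kcal/mol or less in eight pairs of ten; among the 158 pairs with a called gap in the gas phase the order is the same in the conductor-like model of toluene for 154, the other way round for none and too close to call for 4; this pair is one of those counted. When a further pair of the class is taken up, carry the gap over from the gas phase to the conductor-like model of toluene unchanged and allow 0.5 kcal/mol, which covers eight cases of ten; a single barrier is another matter: its median move, 0.6 kcal/mol, is at least twice the gap's, 0.2 kcal/mol; these numbers are on the change of medium alone, not on how true the continuum model is. For this pair the gap's move is 0.7 kcal/mol: beyond the 0.5 kcal/mol that covers eight cases of ten; the pair's order holds: the 4-(trifluoromethyl)phenyl member has the lower barrier in the gas phase and in the conductor-like model of toluene.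

How often such an estimate holds was counted on some computed cases of the class; for further cases it may hold less often.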